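`CC(=O)[N-:7][N+:4](C)=[CH2:2].C[Se][CH:9]=[CH2:6]`

Of the reacting atoms, N7 carries an acetyl group, N4 a methyl group and C9 a methylseleno group, as the reaction drawn in full displays: `CC(=O)[N-:7][N+:4](C)=[CH2:2].C[Se][CH:9]=[CH2:6]>>C[Se][C@H:9]1[CH2:2][N:4](C)[N:7](C(C)=O)[CH2:6]1`.

As drawn, from left to right, this step is a 1,3-dipolar cycloaddition of an azomethine imine to an alkene.

In the left-hand molecule, `[CH2:2]=[N+:4](C)[N-:7]C(C)=O`, a chain of three atoms links the methylene end C2 through N4 to N7, with a double bond C2-N4, a formal positive charge on N4 and a formal negative charge on N7. The alkene `[CH2:6]=[CH:9][Se]C` has C9 and C6 joined by a double bond, with C6 as its methylene end and one hydrogen on C9 beside the selenium. C2 forms a new bond to C9, and N7 forms a new bond to C6. C2-N4 drops to a single bond, and C9-C6 drops to a single bond. The product `C[Se][C@H:9]1[CH2:2][N:4](C)[N:7](C(C)=O)[CH2:6]1` is a neutral five-membered ring of C9, C2, N4, N7 and C6, in which N4 and N7 are bonded to each other. C9 is drawn there with a defined configuration.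

All barriers rest on electronic energies from B3LYP-D3(BJ)/def2-SVP; every barrier is taken from the separated molecules; nothing was optimised in a solvent model: the gas-phase geometries are kept, and the energy in such a model is computed on them as they are. This step's barrier is 6.0 kcal/mol in the gas phase and 9.0 kcal/mol in a conductor-like polarizable continuum model of acetonitrile, and the shift is +3.0 kcal/mol. Looking at all 221 counted steps of this class, this change of medium moves the barrier by +3.0 kcal/mol in the median; +1.4 kcal/mol to +5.1 kcal/mol covers eight of ten steps; this step is one of the counted; it lies within that span. As for a further step of this class, the barrier in the conductor-like model of acetonitrile is estimated as the one in the gas phase plus 3.0 kcal/mol; the margin on that is 2.1 kcal/mol, the farthest that the span runs from its median; the margin tells how well the one medium's barrier can stand in for the other's, nothing on the continuum model's accuracy; with 2.1 kcal/mol of margin on 3.0 kcal/mol, eight cases of ten share the sign of the shift, while its size runs from +1.4 kcal/mol to +5.1 kcal/mol. Put to this step, the rule gives 6.0 kcal/mol plus 3.0 kcal/mol, or 9.0 kcal/mol: to the tenth the barrier computed in the conductor-like model of acetonitrile; with nothing added the gap would be 3.0 kcal/mol.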